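I start with what is drawn. The first molecule is `C[N-:2][N+:9]#[C:6]C(F)(F)F`. N2 carries a methyl group and a formal negative charge. N9 sits next to it with a formal positive charge and a triple bond to C6. C6 carries the trifluoromethyl group. The second molecule is `CCO[C:7]#[CH:4]`. C7 bears the ethoxy group through oxygen. C4 is the other alkyne carbon and holds only a hydrogen.

Now I pair the ends. C6 meets C7, and C6-C7 forms. N2 meets C4, and N2-C4 forms. That makes two new bonds. The product is `CCO[c:7]1[c:6](C(F)(F)F)[n:9][n:2](C)[cH:4]1`, a ring of five atoms as drawn, with the ethoxy group and the trifluoromethyl group on neighbouring carbons. At the saddle point the reacting atoms N2, N9, C6, C7 and C4 form a ring of five atoms.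

I fix the setting before any energy. All geometries, the saddle point and the minima on both sides, were optimised at B3LYP-D3(BJ)/def2-SVP. Every other level is a single point on those geometries. As for the convention, what follows is electronic energy at B3LYP-D3(BJ)/def2-SVP in the gas phase wherever nothing else is named, with each barrier counted from the separated molecules.

How high is the climb at the geometry's own level? The optimised structures yield a barrier in electronic energy above the separated molecules at B3LYP-D3(BJ)/def2-SVP in the gas phase that comes to 5.0 kcal/mol. And what lies on the far side? The product side comes with a -118.3 kcal/mol reaction energy in electronic energy between the separate, relaxed molecules of the two sides at B3LYP-D3(BJ)/def2-SVP in the gas phase.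

What does the number become at another level? I keep the functional name and swap the basis set. The single points return a barrier in electronic energy above the separated molecules at B3LYP-D3(BJ)/6-31G(d)//B3LYP-D3(BJ)/def2-SVP in the gas phase that comes to 3.6 kcal/mol. Against the geometry's own level, going from B3LYP-D3(BJ)/def2-SVP to B3LYP-D3(BJ)/6-31G(d)//B3LYP-D3(BJ)/def2-SVP, in electronic energy in the gas phase, lowers the barrier, counted from the separated molecules, by 1.4 kcal/mol. For the whole reaction I note a -118.7 kcal/mol reaction energy in electronic energy between the separate, relaxed molecules of the two sides at B3LYP-D3(BJ)/6-31G(d)//B3LYP-D3(BJ)/def2-SVP in the gas phase.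

Next I go back to the original basis set and change the functional name. Here the calculation finds a barrier in electronic energy above the separated molecules at PBE0-D3(BJ)/def2-SVP//B3LYP-D3(BJ)/def2-SVP in the gas phase that comes to 4.9 kcal/mol. Set beside the starting level, going from B3LYP-D3(BJ)/def2-SVP to PBE0-D3(BJ)/def2-SVP//B3LYP-D3(BJ)/def2-SVP, in electronic energy in the gas phase, moves the barrier, counted from the separated molecules, by 0.1 kcal/mol, which counts as about the same. The reaction energy is a separate entry, a -129.1 kcal/mol reaction energy in electronic energy between the separate, relaxed molecules of the two sides at PBE0-D3(BJ)/def2-SVP//B3LYP-D3(BJ)/def2-SVP in the gas phase.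

One level remains, and it changes both names at once. What does it make of the reaction energy? It comes out as a -118.3 kcal/mol reaction energy in electronic energy between the separate, relaxed molecules of the two sides at ωB97X-D/def2-TZVP//B3LYP-D3(BJ)/def2-SVP in the gas phase. And the climb to the saddle point? I get a barrier in electronic energy above the separated molecules at ωB97X-D/def2-TZVP//B3LYP-D3(BJ)/def2-SVP in the gas phase that comes to 11.3 kcal/mol. I write the shift down and stop: going from B3LYP-D3(BJ)/def2-SVP to ωB97X-D/def2-TZVP//B3LYP-D3(BJ)/def2-SVP, in electronic energy in the gas phase, raises the barrier, counted from the separated molecules, by 6.3 kcal/mol.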